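I start with the ring in which the bonds change. Here is the step as drawn: `O=C(C(F)(F)F)/[CH:9]=[S+:4]/[O-:1].COC(=O)CC[C:6]#[CH:5]>>COC(=O)CC[C:6]1=[CH:5][O:1][S:4][C@H:9]1C(=O)C(F)(F)F`. Five atoms make that ring: C9, S4, O1, C5 and C6. I read the left side. C9 carries a hydrogen and the carbonyl group that bears the trifluoromethyl group. S4 has a formal positive charge, O1 a formal negative charge. C5 is the alkyne end with its hydrogen. C6 carries the chain that ends in the ester group. Now the right side. C9-C6 forms. O1-C5 forms. C9-S4 drops to a single bond. C6-C5 is triple on the left and double on the right. S4 stays bonded to both O1 and C9.

The step drawn here, read from left to right, is a 1,3-dipolar cycloaddition of a sulfine (a thiocarbonyl oxide) to an alkyne. This sulfine has two forms, and this step starts from the one with the larger group on carbon across from the oxygen; its barrier and reaction energy count from that form alone.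

So what is open? How high is the saddle point? Does one number say it? What happens to that number as I change the kind of energy? I fix my ground: the setting, unless another is named: electronic energy, ωB97M-V/def2-TZVP//B3LYP-D3(BJ)/def2-SVP, the gas phase, with a barrier measured from the separated molecules.

I take the bare electronic energy. The calculation gives a 23.0 kcal/mol barrier in electronic energy above the separated molecules at ωB97M-V/def2-TZVP//B3LYP-D3(BJ)/def2-SVP in the gas phase. Next I add zero-point energy. Now I have a 24.6 kcal/mol barrier in electronic energy with zero-point energy above the separated molecules at ωB97M-V/def2-TZVP//B3LYP-D3(BJ)/def2-SVP in the gas phase. On to enthalpy. Here the saddle point stands at a 23.7 kcal/mol barrier in enthalpy above the separated molecules at ωB97M-V/def2-TZVP//B3LYP-D3(BJ)/def2-SVP in the gas phase. I check the same move at the geometry level: the barrier, counted from the separated molecules, moves by 0.7 kcal/mol when enthalpy takes the place of electronic energy at B3LYP-D3(BJ)/def2-SVP in the gas phase: the two values count as about the same.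

The free energy of activation is the free energy of the saddle point minus that of the starting molecules, the quantity that enters a rate constant. The computed value is a 39.6 kcal/mol barrier in free energy (harmonic, 1 atm) above the separated molecules at ωB97M-V/def2-TZVP//B3LYP-D3(BJ)/def2-SVP in the gas phase. I treat the low modes differently now. That gives a 39.8 kcal/mol barrier in free energy (low modes after Grimme, 1 atm) above the separated molecules at ωB97M-V/def2-TZVP//B3LYP-D3(BJ)/def2-SVP in the gas phase.

I change the standard state too. With harmonic modes I get a 37.7 kcal/mol barrier in free energy (harmonic, 1 M) above the separated molecules at ωB97M-V/def2-TZVP//B3LYP-D3(BJ)/def2-SVP in the gas phase. With the treated low modes I get a 37.9 kcal/mol barrier in free energy (low modes after Grimme, 1 M) above the separated molecules at ωB97M-V/def2-TZVP//B3LYP-D3(BJ)/def2-SVP in the gas phase.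

Where does the step lead? I look at the two ends of the path.

The step has a reaction energy that comes to -50.2 kcal/mol in electronic energy between the minima at the two ends of the path at B3LYP-D3(BJ)/def2-SVP in the gas phase.

The path has a reaction energy that comes to -41.9 kcal/mol in electronic energy between the minima at the two ends of the path at ωB97M-V/def2-TZVP//B3LYP-D3(BJ)/def2-SVP in the gas phase.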